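What sits on the reacting atoms? The reaction as drawn for the 3,5-difluorophenyl member is `Fc1cc(F)cc([C:8]([CH:5]=[C:6]=[O:10])=[O:2])c1.C[CH:1]=[O:3]>>C[C@H:1]1[O:2][C:8](c2cc(F)cc(F)c2)=[CH:5][C:6](=[O:10])[O:3]1`, and the phenoxy member is `c1ccc(O[C:8]([CH:5]=[C:6]=[O:10])=[O:2])cc1.C[CH:1]=[O:3]>>C[C@@H:1]1[O:2][C:8](Oc2ccccc2)=[CH:5][C:6](=[O:10])[O:3]1`. In both, C6 is the central ketene carbon, double-bonded to O10 and joined through C5 to the carbonyl carbon C8, which carries O2. The aldehyde brings C1, with its methyl group, and O3. The bonds O2-C1 and C6-O3 form, and the two reactants close into one ring.

Where does the change stand? The one group that differs is on C8, the 3,5-difluorophenyl ring in one member and the phenoxy group in the other. C8 is an end of neither new bond. It is bonded to O2, an end of O2-C1, and C5 stands between it and C6, an end of C6-O3.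

What should that group do to the barrier? The forecaster reasoned that the barrier would hang on how well the conjugated system could accept charge as O3 added to C6. The 3,5-difluorophenyl group was expected to extend that system and keep C8 a ketone carbon. The phenoxy group should donate its lone pair into the carbonyl at C8 and leave the system less able to accept charge. The forecaster concluded that the 3,5-difluorophenyl member would have the lower barrier. It guessed a size for the gap as well.

Now the barriers. Unless something else is named, an energy here is an electronic energy at ωB97M-V/def2-TZVP on geometries from B3LYP-D3(BJ)/def2-SVP in the gas phase, and a barrier is counted from the separated molecules. The blind forecast that the 3,5-difluorophenyl member would have the lower barrier holds: the barrier in electronic energy above the separated molecules at ωB97M-V/def2-TZVP//B3LYP-D3(BJ)/def2-SVP in the gas phase for the 3,5-difluorophenyl member, 2.0 kcal/mol, is lower than that for the phenoxy member, 3.3 kcal/mol. The size of the gap: the blind forecast of 2.5 kcal/mol for the gap by which the 3,5-difluorophenyl member would lie below the other, both barriers taken in electronic energy above the separated molecules at ωB97M-V/def2-TZVP//B3LYP-D3(BJ)/def2-SVP in the gas phase, came out 1.2 kcal/mol too large, which counts as a hit. In the calculation, the barrier in electronic energy above the separated molecules at ωB97M-V/def2-TZVP//B3LYP-D3(BJ)/def2-SVP in the gas phase of the 3,5-difluorophenyl member lies 1.3 kcal/mol below that of the phenoxy member.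

What differs at the transition state? The charges are IAO charges and the bond orders are of Wiberg's kind, in the IAO basis, at B3LYP-D3(BJ)/def2-SVP. O2 is bonded to C8, and the bond to ask about next is O2-C1. The calculation finds that the share of its change in bond order that O2-C1 has made at the transition state of the phenoxy member, 18%, is larger than that at the transition state of the 3,5-difluorophenyl member, 10%. Then comes C6-O3, with C5 between it and C8. Here the share of its change in bond order that C6-O3 has made at the transition state of the phenoxy member, 36%, is larger than that at the transition state of the 3,5-difluorophenyl member, 21%. C6-O3 is further along than O2-C1 at the transition state of the phenoxy member. The transition state is early in both members.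

Which atoms carry a different charge? At O3, the oxygen that bonds to C6, the charge on O3 at the transition state of the phenoxy member, -0.35 e, is more positive than that at the transition state of the 3,5-difluorophenyl member, -0.38 e. Elsewhere on the reacting atoms, the two members are about the same in the charge on O2, the charge on C6 and the charge on C1, all at the transition state.

Where does the step end? For the computed products, the reaction energy in electronic energy between the separate, relaxed molecules of the two sides at ωB97M-V/def2-TZVP//B3LYP-D3(BJ)/def2-SVP in the gas phase for the phenoxy member, -21.1 kcal/mol, is higher than that for the 3,5-difluorophenyl member, -32.8 kcal/mol. The calculation also compares the barriers on a second footing: the barrier in electronic energy above the separated molecules at B3LYP-D3(BJ)/def2-SVP in the gas phase for the 3,5-difluorophenyl member, -3.1 kcal/mol, is lower than that for the phenoxy member, -1.4 kcal/mol.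

Does the share of C6-O3 go along with the barrier in this pair?

In this pair the lower barrier in electronic energy above the separated molecules at ωB97M-V/def2-TZVP//B3LYP-D3(BJ)/def2-SVP in the gas phase goes with the smaller share of its change in bond order that C6-O3 has made at the transition state.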